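Read as drawn, `C/[N+:2]([CH2-:8])=[CH:3]/C#N.COC[CH:1]=[CH2:6]>>COC[C@@H:1]1[C@@H:3](C#N)[N:2](C)[CH2:8][CH2:6]1` joins a three-atom unit, C8-N2-C3, to the two carbons of an alkene. Partner A is `[CH2-:8]/[N+:2](C)=[CH:3]\C#N`, which bears N2, C3 and C8, and partner B is `[CH2:6]=[CH:1]COC`, which bears C1 and C6. In partner A the nitrogen N2 carries a methyl group and a formal positive charge. C8 is a bare methylene end with the formal negative charge, and C3 bears a cyano group. In partner B the alkene carbon C1 carries a methoxymethyl group, whereas C6 is an unsubstituted methylene end. The bonds C3-C1 and C8-C6 form. The product `COC[C@H]1CCN(C)[C@@H]1C#N` contains a five-membered ring, in which the cyano and methoxymethyl groups stand on neighbouring carbons.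

From these structures the forecaster reasoned that the methylene end of the three-atom unit would be its nucleophilic terminus and would reach for the unsubstituted alkene carbon. The forecaster thought that the cyano-bearing terminus would be stabilised and would pair with the substituted carbon at a greater distance. One bond was thus expected to be further advanced than the other at the saddle point. For the energy, the forecaster argued that the cyano group would dampen the reactivity of the three-atom unit and that the alkene would offer no help of its own.

What does the endo saddle point look like? In the optimised geometry, C8-C6 at the transition state, 2.28 Å, is shorter than C3-C1, 2.52 Å. On the bond to the substituted carbon, the blind forecast of 2.35 Å for C3-C1 at the transition state is 0.17 Å shorter than the calculated value. The forecast of 2.20 Å for C8-C6 is 0.08 Å shorter than the calculated value and counts as a hit.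

Lengths alone leave open how much bonding has developed, and here a convention is needed: the bond orders are of Wiberg's kind, in the IAO basis and the charges are IAO charges, at B3LYP-D3(BJ)/def2-SVP. On that scale C3-C1 stands at 23% of its change in bond order at the transition state, and C8-C6 stands at 32% of its change in bond order. As to the relative advance of the pair, the blind forecast that C8-C6 would be further along than C3-C1 at the transition state has the numbers leaning in its favour: they put C8-C6 ahead, though not by enough on every measure for a firm call. The location of the saddle point between the two ends of the path has its own answer: the transition state is early. The course of the path is equally plain, in that the path runs in one stage.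

Which partner hands over electrons on the way? By the computed charges, partner A has given up 0.05 e of charge at the transition state.

Only now does the height of the barrier come into question, and its convention must be fixed: unless something else is named, an energy here is an electronic energy at ωB97M-V/def2-TZVP on geometries from B3LYP-D3(BJ)/def2-SVP in the gas phase, and a barrier is counted from the complex of the two partners. The calculation finds a barrier of 8.3 kcal/mol in electronic energy above the complex of the two partners at ωB97M-V/def2-TZVP//B3LYP-D3(BJ)/def2-SVP in the gas phase. Regarding this height, the blind forecast of 14.0 kcal/mol for the barrier in electronic energy above the complex of the two partners at ωB97M-V/def2-TZVP//B3LYP-D3(BJ)/def2-SVP in the gas phase lies 5.7 kcal/mol over the calculated value. The step ends with a reaction energy of -55.8 kcal/mol in electronic energy between the minima at the two ends of the path at ωB97M-V/def2-TZVP//B3LYP-D3(BJ)/def2-SVP in the gas phase.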